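`COC(OC)[C:9]1=[CH:7][C:4](=O)[C@H:8]1C>>COC(OC)/[C:9]([CH:7]=[C:4]=O)=[CH:8]\C`

`C[C@@H:8]1[C:4](=O)[CH:7]=[C:9]1c1cccnc1>>C/[CH:8]=[C:9](\c1cccnc1)[CH:7]=[C:4]=O`

Taken from left to right as drawn, the one reaction is an electrocyclic ring opening of a cyclobutenone to a vinylketene and so is the other.

The dimethoxymethyl member and the 3-pyridyl member differ in one group, the one on C9: a carbon carrying two methoxy groups and a hydrogen in the dimethoxymethyl member, a pyridine ring bound through a ring carbon in the 3-pyridyl member. On the left-hand side of each reaction stands a four-membered ring of C4, C7, C9 and C8, with a carbonyl group at C4, a double bond between C7 and C9, and a methyl group on C8. On the right-hand side stands an open chain that ends in a ketene unit at C4. C4-C8 breaks. C7-C9 drops to a single bond. C4-C7 rises to a double bond, so C4 carries two double bonds on the right-hand side, one to C7 and one to oxygen. C9-C8 also rises to a double bond. The changed group stands on C9 on both sides, directly on an atom whose bonds change. On the left-hand side C9 is a ring carbon bonded to C7 and C8, two bonds from C4. On the right-hand side C9 carries the double bond to C8 and the single bond to C7, and C4 again lies two bonds away.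

Right-hand side less left-hand side, taken between the reactant and the product, each at its lowest located minimum: that is either member's reaction energy; structures are not part of the comparison: reactants and products are the gas-phase ones in both media; the four reaction energies are electronic energies, computed at B3LYP-D3(BJ)/def2-SVP; lower means further towards the negative; at 1.0 kcal/mol or less apart, two reaction energies are too close to call.

In the gas phase, -3.8 kcal/mol is computed as the reaction energy of the dimethoxymethyl member, 0.2 kcal/mol as that of the 3-pyridyl member; the dimethoxymethyl member's reaction energy is the lower of the two, by 4.0 kcal/mol.

The dimethoxymethyl member has a reaction energy of -3.0 kcal/mol in a conductor-like polarizable continuum model of toluene, the 3-pyridyl member one of 1.5 kcal/mol, so that the dimethoxymethyl member lies 4.5 kcal/mol lower.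

The difference, the 3-pyridyl member's reaction energy less the dimethoxymethyl member's, is itself a reaction energy: that of a formal exchange, the 3-pyridyl member's reaction run forwards and the dimethoxymethyl member's run backwards.

Between the gas phase and the conductor-like model of toluene the shifts in reaction energy are +0.8 kcal/mol for the dimethoxymethyl member, +1.3 kcal/mol for the 3-pyridyl member; the difference was +4.0 kcal/mol and becomes +4.5 kcal/mol: a change of 0.5 kcal/mol.

The count for this class covers 275 pairs built from 256 reactions: signs aside, the median is 1.0 kcal/mol for a reaction energy's shift and 0.3 kcal/mol for a difference's change, and 0.5 kcal/mol bounds the change in eight pairs out of ten; of 198 pairs with a lower member in the gas phase, that member is still the lower in the conductor-like model of toluene in 188, the other one in none, and the call is too close in 10; this pair is part of that count.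

For a pair of the class that was not counted, take the difference in the conductor-like model of toluene to be its value in the gas phase: within 0.5 kcal/mol of that value eight times out of ten; in 188 of the 198 ranked pairs the lower member stays the same; single reaction energies are shifted at least twice as much, 1.0 kcal/mol against 0.3 kcal/mol in the median; the 0.5 kcal/mol reflects how the differences scatter, not how accurate the continuum model is.

This pair: a change of 0.5 kcal/mol in the difference, within the 0.5 kcal/mol that covers eight pairs in ten; the ranking is the same both times: the dimethoxymethyl member lies lower in the gas phase and in the conductor-like model of toluene.

How often such an estimate holds was counted on some computed cases of the class; for further cases it may hold less often.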